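The bonds that have to be made and broken are named by the atom labels of the reaction as drawn: `[BH3-:4][NH3+:1].C/[N:9]=[CH:8]/C1CCC1>>[BH2:4][NH2:1].C[NH:9][CH2:8]C1CCC1`. As drawn, from left to right, this step is a transfer of two hydrogens from an amine borane to an imine. The two bonds to be made are H1-N9 and H4-C8; the two to be broken are H1-N1 and B4-H4. The amine borane `[BH3-:4][NH3+:1]` has boron B4 joined to nitrogen N1 by a single bond, with a formal negative charge drawn on B4 and a formal positive charge drawn on N1. Each of these two atoms carries three hydrogens, and one hydrogen on each is named here after the atom it starts on: H4 on B4, H1 on N1. The imine `C/[N:9]=[CH:8]/C1CCC1` has a double bond between C8 and N9. C8 carries one hydrogen and a cyclobutyl group, joined through a carbon of its ring of four; N9 carries a methyl group and no hydrogen. The labels pair the atoms across the two molecules: H1 passes from N1 to N9, nitrogen to nitrogen, and H4 passes from B4 to C8, boron to carbon. The remaining hydrogens on B4 and N1 stay in place, as do the methyl group and the cyclobutyl ring. C8-N9 drops to a single bond. B4-N1 is drawn as a single bond on both sides of the arrow. The products are `[BH2:4][NH2:1]`, in which B4 and N1 each bear two hydrogens and the drawing shows no formal charge, and the amine `C[NH:9][CH2:8]C1CCC1`, whose new bonds are H4-C8 and H1-N9: C8 now bears two hydrogens and the cyclobutyl group, and N9 bears the former H1, the methyl group and C8. Both barriers are electronic energies in the gas phase, counted from the separated molecules, on geometries from B3LYP-D3(BJ)/def2-SVP. At B3LYP/def2-SVP this step's barrier is 11.1 kcal/mol, at B3LYP-D3(BJ)/def2-SVP 4.6 kcal/mol: a move by -6.5 kcal/mol. The class's own record, 52 steps computed alike: a median move of -7.4 kcal/mol, eight of ten from -8.0 kcal/mol to -6.5 kcal/mol: this step lies at the upper edge of that span. Add the class's median to a barrier at B3LYP/def2-SVP: in eight of ten or more of these steps the sum lay within 0.9 kcal/mol of the barrier at B3LYP-D3(BJ)/def2-SVP; on a next step of the class allow for as much. On this step itself 11.1 kcal/mol with the median added gives 3.7 kcal/mol, 0.9 kcal/mol from the 4.6 kcal/mol at B3LYP-D3(BJ)/def2-SVP: within that allowance; without the median added the miss is 6.5 kcal/mol; this step is one of the 52 steps counted.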